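`CO[C:6]1=[CH:4][S:3][C:8](C)(C)[CH:7]=[CH:9]1`

As drawn, two methyl groups sit on C8, the ring carbon bonded to S3, and a methoxy group sits on C6, the ring neighbour of the hydrogen-bearing C4: `CO[C:6]1=[CH:4][S:3][C:8](C)(C)[CH:7]=[CH:9]1>>CO/[C:6]([CH:4]=[S:3])=[CH:9]/[CH:7]=[C:8](C)C`. The step drawn here, read from left to right, is a six-electron ring opening of a 2H-thiopyran, in which the bond from sulfur to the saturated ring carbon breaks, to an open-chain thiocarbonyl compound with a cis middle double bond. The six-membered ring of the reactant runs through S3, C4, C6, C9, C7 and C8, and it holds two carbon-carbon double bonds, C6-C4 and C7-C9, joined by the single bond C9-C6. S3-C8 breaks, and no new bond joins atoms that were separate in the reactant. Along the chain, C6-C4 and C7-C9 drop to single bonds, and S3-C4, C9-C6 and C8-C7 rise to double bonds. The product is open-chain: S3 is now terminal on the thiocarbonyl carbon C4, C8 ends the chain with its two methyl groups on a double bond, and C6 bears the methoxy group and C4 on a double bond to C9. Counted from the reactant at its lowest located minimum: electronic energies, gas phase, geometries from B3LYP-D3(BJ)/def2-SVP throughout. +9.1 kcal/mol: by so much this step's barrier moves from B3LYP-D3(BJ)/def2-SVP, 24.8 kcal/mol, to ωB97M-V/def2-TZVP, 33.9 kcal/mol. In its class, 290 steps computed alike, the same change comes to +8.0 kcal/mol in the median and to between +7.2 kcal/mol and +8.5 kcal/mol in eight of ten: this step lies over the upper end of that span. Take the barrier at B3LYP-D3(BJ)/def2-SVP of a next step computed alike and add the median of its class; the barrier at ωB97M-V/def2-TZVP should lie within 0.8 kcal/mol of that: for eight of ten or more of the counted steps the allowance was enough. The bare distance between this step's two barriers is 9.1 kcal/mol; the sum with the median, 32.8 kcal/mol, is 1.1 kcal/mol off, outside the allowance. This step belongs to the 290 steps counted.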